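The problem as it is set: take the step `C=[CH:7][N@@H+:6](O)[O-:1]>>C=[CH:7][O:1][NH:6]O`, in which a vinyl carbon changes its partner inside one molecule. How high is the barrier, and how long are C7-O1 and N6-C7 at the transition state? For the convention, energies are given in electronic energy at B3LYP-D3/TZVP in the gas phase, unless something else is named, and a barrier is counted from the reactant as the data set optimised it on its own. The energies are the RGD1 data set's own, at B3LYP-D3/TZVP; the set assigned the saddle point to this reaction with a trained classifier and reports no path followed from it at a DFT level; bond orders and charges are ours, at B3LYP-D3(BJ)/def2-SVP on the data set's geometries.

What has to be known before anything else is which atoms are bonded in each picture. In the reactant `C=[CH:7][N@H+:6]([O-:1])O`, N6 carries a formal positive charge and holds four neighbours: a hydrogen, a hydroxyl group, the vinyl carbon C7 and the oxide oxygen O1, which carries the formal negative charge. In the product `C=[CH:7][O:1][NH:6]O`, C7 is bonded to O1, and no formal charges are drawn. So C7-O1 forms and N6-C7 breaks. N6 and O1 are bonded on both sides, so the three reacting atoms must close a ring of three at the saddle point, with C7 bridging the other two.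

How high should such a saddle point lie? The forecaster reasoned that the oxide oxygen next to a cationic nitrogen gives a large drive to discharge the charges. It reasoned that the vinyl pi system could help the bridging carbon, but that a three-centre arrangement would still be costly. Weighing these two, the forecaster expected a barrier of middling height.

The calculation gives a 44.2 kcal/mol barrier in electronic energy at B3LYP-D3/TZVP in the gas phase (above the reactant as the data set optimised it on its own). On that point, the blind forecast of 31.0 kcal/mol for the barrier in electronic energy at B3LYP-D3/TZVP in the gas phase (above the reactant as the data set optimised it on its own) came out 13.2 kcal/mol too low. What of the energy between the two sides? The calculation gives a reaction energy of -11.2 kcal/mol in electronic energy at B3LYP-D3/TZVP in the gas phase (between the molecules of the two sides, each as the data set optimised it on its own). For the way back it gives a reverse barrier of 55.4 kcal/mol in electronic energy at B3LYP-D3/TZVP in the gas phase (above the product as the data set optimised it on its own).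

Next question: how far apart do the bridging atoms stand? The forecaster pictured the nitrogen-carbon bond as well stretched at the saddle point. It expected the new carbon-oxygen contact to be the longer of the two, since it thought that the oxygen would attack from a position biased toward the reactant side.

The geometry of the calculation shows 1.65 Å for C7-O1 and 1.53 Å for N6-C7 at the transition state. For the forming bond, the forecast of 1.95 Å for C7-O1 came out 0.30 Å too long. For the breaking bond, the forecast of 1.88 Å for N6-C7 came out 0.35 Å too long.

How much bonding does each contact hold? For the measure used here, bond orders are Wiberg bond orders in the IAO basis and charges are IAO charges, at B3LYP-D3(BJ)/def2-SVP on the data set's geometries. The calculation finds C7-O1 with a bond order of 0.57 at the transition state and N6-C7 with a bond order of 0.71. The third edge of the ring appears as N6-O1 with a bond order of 1.00. How much of its change has each bond made? Here C7-O1 stands at 50% of its change in bond order, and N6-C7 stands at 23% of its change in bond order. On the comparison of the two: C7-O1 is further along than N6-C7 at the transition state. On average, the two forming and breaking bonds have made 37% of their change in bond order on average at the transition state, and the saddle point is early.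

In short: a barrier of 44.2 kcal/mol in electronic energy at B3LYP-D3/TZVP in the gas phase (above the reactant as the data set optimised it on its own); C7-O1 at 1.65 Å and N6-C7 at 1.53 Å at the transition state.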